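Notes to self on this step. The forecaster could see the structures, the bonds that change, the level and the medium, and nothing computed: no energy and no length. The reaction as drawn: `C1C[C@H]2N([C@@H](C[N:1]1CCC[CH2:8][Br:2])CCC2)c1cc(Cl)cnc1>>N1(c2cncc(Cl)c2)[C@H]2C[N+:1]3(CCC[CH2:8]3)CC[C@@H]1CCC2.[Br-:2]`. The step is a displacement of bromide by an amine of the same chain, which closes a ring. N1 sits in the bicyclic frame and carries a chain of four carbons ending at C8, and C8 bears Br2. N1-C8 forms and C8-Br2 breaks. The product has a new five-membered ring, a positively charged nitrogen and a separate bromide anion.

The forecaster reasoned that a neutral amine and an alkyl halide would give a cation and an anion here. It reasoned that in the gas phase only their mutual attraction and the polarisability of the large cation would stabilise the separating charge. It expected that to raise the barrier considerably. The forecaster pictured a late transition state with the carbon-bromine bond strongly stretched and the new nitrogen-carbon bond fairly short. It expected three things to lower the barrier: an accessible lone pair on N1, a good leaving group in bromide and an unhindered C8. It also expected the short tether to bend the approach away from a straight line.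

Energies and coordinates come from OrbMol v2, which is a neural network potential. The scale is gas-phase electronic energy, from the path's first minimum.

Height comes first. The computation returns a 27.3 kcal/mol barrier. The blind guess of 23.0 kcal/mol for the barrier was 4.3 kcal/mol too low. The step as a whole carries a reaction energy of 5.6 kcal/mol between the path's two minima, the products lying together as an ion pair. A single starting conformer underlies the barrier.

Now the geometry. The bond orders are Wiberg values, by GFN2-xTB. The saddle point shows N1-C8 with a bond order of 0.36 at the transition state and C8-Br2 with a bond order of 0.51.

On the bromide side there is a C8-Br2 distance of 1.95 Å in the path's first minimum. Next comes a C8-Br2 distance of 2.54 Å at the saddle point. The guess of 2.55 Å for C8-Br2 was 0.01 Å too long.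

The nitrogen side has N1-C8 measuring 1.52 Å in the path's last minimum. The calculation sets this against an N1-C8 distance of 2.00 Å in the transition state. The guess of 2.05 Å for N1-C8 came out 0.05 Å too long. The potential was trained to match ωB97M-V/def2-TZVPD. The reaction energy is uphill only because nothing solvates the ions in the gas phase: in a polar solvent such a ring closure runs downhill, to the ammonium salt.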